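Bonds to make and break in `[CH:3]#[N+:1][O-:9].CC[C:7](C)=[S:6]>>CC[C@@:7]1(C)[O:9][N:1]=[CH:3][S:6]1`: C3-S6 forms between the carbon end of the nitrile oxide and the sulfur of the thioketone, O9-C7 forms between the oxygen end and the thioketone carbon, and as drawn nothing breaks outright. In the same step C3-N1 goes from a triple to a double bond and S6-C7 drops to a single bond. Now the partners. The nitrile oxide is the bare parent: one hydrogen on C3, N1 carrying a formal plus charge, O9 a formal minus charge. In the thioketone, S6 is double-bonded to C7, and C7 carries a methyl group and an ethyl group. New in the product: a neutral five-membered ring made of C7, O9, N1, C3 and S6, with C7 now a stereocentre bearing both O9 and S6.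

For this reaction's class there is a card (a summary in numbers, counted over reactions of one class), made from 34 reactions that we computed ourselves; as drawn, each is a 1,3-dipolar cycloaddition of a nitrile oxide to a thiocarbonyl group; all of them pair a nitrile oxide with thioformaldehyde, a thioaldehyde whose thioformyl group stands on a saturated carbon or an aromatic ring, or a thioketone; each holds 5 to 10 non-hydrogen atoms in all. A barrier counts from the separated molecules; all energies are electronic, at ωB97M-V/def2-TZVP//B3LYP-D3(BJ)/def2-SVP in the gas phase. The card's barriers have a median of 2.5 kcal/mol; eight of ten lie between 0.9 kcal/mol and 5.2 kcal/mol. On its own members, one left out at a time, the card's estimate errs by 1.2 kcal/mol on the mean and stays within two kcal/mol for 79% of them. The estimate for this reaction is 2.5 kcal/mol: the median of the members beside it. This reaction's calculated barrier is 5.7 kcal/mol. The range of eight in ten of the card's barriers has this one over its upper end. At 3.2 kcal/mol too low, the estimate's miss is larger than the card's mean error of 1.2 kcal/mol. At the saddle point, for C3-S6 eight of ten of the card's reactions have 2.45 Å to 2.55 Å, the card estimates 2.49 Å, and the calculation gives 2.46 Å; for O9-C7 eight of ten of the card's reactions have 2.28 Å to 2.46 Å, the card estimates 2.36 Å, and the calculation gives 2.36 Å.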